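Start with what the drawings settle. The ketenes `O=[C:5]=[CH:4]F` and `O=[C:5]=[CH:4]Cl` differ in one group, fluoro against chloro, and that group stands on C4, the ketene carbon that carries a hydrogen. The partner in both members is the aldehyde `[O:7]=[CH:8]CC1OCCO1`, its acetal ring joined to C8 through a methylene. Two bonds form, C4-C8 and C5-O7, and C4-C5 and C8-O7 each drop to a single bond. The varied halogen thus sits on an atom that gains a bond. Each product, `O=C1O[C@H](CC2OCCO2)[C@H]1F` or `O=C1O[C@@H](CC2OCCO2)[C@@H]1Cl`, holds a new four-membered ring.

What might a halogen on C4 do to the barrier? The forecaster pictured negative charge building on C4 once O7 had attacked C5. The forecaster reasoned that both halogens would help that attack by inductive pull. It thought that the compact lone pairs of fluorine would repel the charge on C4. It reasoned that the larger and more polarizable chlorine would accommodate that charge better. The forecaster expected the inductive help of fluorine to offset part of its lone-pair penalty. The forecaster expected the chloro member to have the lower barrier by a stated gap.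

For the energies, unless something else is named, an energy here is an electronic energy at ωB97M-V/def2-TZVP on geometries from B3LYP-D3(BJ)/def2-SVP in the gas phase, and a barrier is counted from the separated molecules. The blind forecast that the chloro member would have the lower barrier does not hold: the barrier in electronic energy above the separated molecules at ωB97M-V/def2-TZVP//B3LYP-D3(BJ)/def2-SVP in the gas phase for the chloro member, 15.3 kcal/mol, is higher than that for the fluoro member, 10.0 kcal/mol. As to the size of the gap, the blind forecast of 1.5 kcal/mol for the gap by which the chloro member would lie below the other, both barriers taken in electronic energy above the separated molecules at ωB97M-V/def2-TZVP//B3LYP-D3(BJ)/def2-SVP in the gas phase, came out 6.8 kcal/mol too large. In the calculation, the barrier in electronic energy above the separated molecules at ωB97M-V/def2-TZVP//B3LYP-D3(BJ)/def2-SVP in the gas phase of the chloro member lies 5.3 kcal/mol above that of the fluoro member.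

What stands behind that number at the transition state? By bond order is meant the Wiberg bond order in the IAO basis, by charge the IAO charge, at B3LYP-D3(BJ)/def2-SVP. How far has each forming bond come in the two members? The transition state is early in both members, and the two members are about the same in the share of its change in bond order that C4-C8 has made, the share of its change in bond order that C5-O7 has made and the charge on C8, all at the transition state.

That leaves the charges. The halogen stands on C4. The charge to ask about is the one on C4 itself. The calculation finds that the charge on C4 at the transition state of the chloro member, -0.34 e, is more negative than that at the transition state of the fluoro member, -0.06 e. And the two atoms of the new bond C5-O7? Here the charge on C5 at the transition state of the fluoro member, 0.41 e, is more negative than that at the transition state of the chloro member, 0.44 e, and the charge on O7 at the transition state of the chloro member, -0.36 e, is more negative than that at the transition state of the fluoro member, -0.33 e.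

Where does each step end? As computed, the reaction energy in electronic energy between the separate, relaxed molecules of the two sides at ωB97M-V/def2-TZVP//B3LYP-D3(BJ)/def2-SVP in the gas phase for the chloro member, -41.1 kcal/mol, is higher than that for the fluoro member, -47.7 kcal/mol.

And with the method that supplied the geometries, what does the calculation give for the two barriers? The barrier in electronic energy above the separated molecules at B3LYP-D3(BJ)/def2-SVP in the gas phase for the fluoro member, 4.4 kcal/mol, is lower than that for the chloro member, 9.9 kcal/mol.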